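At the reactant end of the path sits one anion, and as a bench chemist I read the drawing atom by atom, because at this stage it is all I have to go on: `C1CC([C:1]2([C:6](=[O:7])[N-:3][Cl:9])CC2)C1>>C1CC([C:1]2([N:3]=[C:6]=[O:7])CC2)C1.[Cl-:9]`. As drawn, from left to right, this step is a Hofmann rearrangement of an N-haloamide anion to an isocyanate and a halide ion. On the left the plain structure is `O=C([N-]Cl)C1(C2CCC2)CC1`; on the right stand `O=C=NC1(C2CCC2)CC1` and `[Cl-]`.

The reactant holds a three-membered ring with a four-membered ring hanging on it by one bond, and both rings appear again on the right as drawn. C1 is the ring carbon that carries the side chain. In that chain C6 is the carbonyl carbon, with O7 double-bonded to it, and N3 sits on C6, with Cl9 on it and the formal negative charge. On the right, C1 carries N3 directly, C6 stands between N3 and O7, and Cl9 has gone off on its own as the chloride ion. Three bonds form or break as drawn. C1-N3 forms. C1-C6 breaks. N3-Cl9 breaks. C6-N3, single on the left, rises to a double bond. So the ring carbon swaps its partner from carbon to nitrogen, and the nitrogen gives up its chlorine.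

For the numbers, unless something else is named, an energy here is an electronic energy at B3LYP-D3(BJ)/ma-def2-SVP (with p functions on hydrogen) in a conductor-like polarizable continuum model of water and a barrier is counted from the minimum at the reactant end of the path; the geometries were optimised in that medium too. By bond order is meant the Wiberg bond order in the IAO basis.

The atoms to watch are C1, N3 and Cl9, and here once 1% of the stretch of the path in which the bonds change lies behind, the electronic energy at B3LYP-D3(BJ)/ma-def2-SVP (with p functions on hydrogen) in a conductor-like polarizable continuum model of water has come to 3.7 kcal/mol above the minimum at the reactant end of the path; C1-N3 measures 2.33 Å (bond order 0.04), C1-C6 measures 1.56 Å (0.87), N3-Cl9 measures 1.98 Å (0.82).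

Where on the way does the transition state for the move of C1 lie? The transition state comes at 33% of the stretch of the path in which the bonds change. How high does that transition state stand over the anion? The calculation gives a barrier that comes to 12.1 kcal/mol in electronic energy above the minimum at the reactant end of the path at B3LYP-D3(BJ)/ma-def2-SVP (with p functions on hydrogen) in a conductor-like polarizable continuum model of water. Beside it stands a barrier that comes to 19.3 kcal/mol in electronic energy above the minimum at the reactant end of the path at ωB97M-V/def2-TZVP//B3LYP-D3(BJ)/ma-def2-SVP (with p functions on hydrogen) in a conductor-like polarizable continuum model of water.

Is that transition state early, central or late for C1-N3, C1-C6 and N3-Cl9? At the transition state the three forming and breaking bonds stand, on average, at 40% of their change in bond order; under 40% counts as early and over 60% as late, so it is central; the per cent of the stretch measures something else, the place on the way. Which of the three has gone furthest there? At the transition state, N3-Cl9 is further along than C1-N3, and at the transition state, C1-C6 is less advanced than N3-Cl9. At the transition state, C1-C6 and C1-N3 are about equally far along.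

And along the whole path, do the bonds change together or one after the other? Along the path C1-N3 lags behind N3-Cl9, and along the path C1-C6 lags behind N3-Cl9. By what point on the way has N3-Cl9 done its share of the change? N3-Cl9 has made half of its change by 27% of the stretch of the path in which the bonds change. The path runs in one stage.

For C1-N3 and C1-C6 the place to look is here: once 97% of the stretch of the path in which the bonds change lies behind, the electronic energy at B3LYP-D3(BJ)/ma-def2-SVP (with p functions on hydrogen) in a conductor-like polarizable continuum model of water has come to 30.3 kcal/mol below the minimum at the reactant end of the path; C1-N3 measures 1.49 Å (bond order 0.87), C1-C6 measures 2.14 Å (0.05), N3-Cl9 measures 3.07 Å (0.01). At 97% of that stretch the path is not yet at its end: the energy there lies 17.5 kcal/mol above the minimum at the product end of the path. The step as drawn has a reaction energy of -47.8 kcal/mol in electronic energy between the minima at the two ends of the path at B3LYP-D3(BJ)/ma-def2-SVP (with p functions on hydrogen) in a conductor-like polarizable continuum model of water. On the same geometries the more reliable ωB97M-V/def2-TZVP gives this step a reaction energy of -40.0 kcal/mol.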